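`C[C@:7]1([C:9]#[N:5])[O:8][CH2:13]1>>C[C:7]1=[C:9]=[N:5][CH2:13][O:8]1` is the first reaction and `N=C1O[CH2:6][CH2:12][O:4]1>>[H]/N=C(\O[CH3:6])[O+:4]=[CH-:12]` is the second. How close do the barriers of the ring expansion of the cyano epoxide and of the ring opening of the imino-substituted dioxygen ring with its hydrogen shift lie in electronic energy, how far apart do they lie in free energy, and which of the two is then the higher?

The reactant of the first reaction, `C[C@:7]1([C:9]#[N:5])[O:8][CH2:13]1`, is an epoxide, a three-membered ring of two carbon atoms and one oxygen atom. Its ring atoms are C7, O8 and the methylene carbon C13. C7 is quaternary: besides its two ring bonds it carries a methyl group and a cyano group, whose carbon is C9 and whose nitrogen is N5. All hydrogen atoms of the molecule sit on carbon, three in the methyl group and two on C13. Two bonds of the skeleton are at stake. C7-C13 breaks, the carbon-carbon bond of the epoxide ring, and C13-N5 forms, which joins the freed methylene carbon to the nitrogen end of the cyano group. C13 keeps its bond to O8, O8 keeps its bond to C7, and the methylene group ends up between oxygen and nitrogen. The product, `C[C:7]1=[C:9]=[N:5][CH2:13][O:8]1`, is a five-membered ring. Going round it one meets C7, C9, N5, C13 and O8. The former cyano carbon C9 is drawn with a double bond to each neighbour, to C7 on one side and to N5 on the other; the triple bond of the cyano group is gone from the drawing, and the methyl group still stands on C7. New at the end are a nitrogen-methylene link and a pair of cumulated double bonds inside a ring; absent at the end is the epoxide.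

The reactant of the second reaction, `N=C1O[CH2:6][CH2:12][O:4]1`, is a five-membered ring. It holds two oxygen atoms, the two methylene carbons C6 and C12 next to each other, and one carbon between the oxygen atoms that bears an exocyclic imino group. O4 is the ring oxygen bonded to C12, and H12 is one of the two hydrogen atoms on C12. Five bonds to hydrogen are drawn, four on the methylene carbons and one on the imino nitrogen. One bond forms and two break. C12-C6 breaks and opens the ring between the two methylene carbons. C12-H12 breaks and C6-H12 forms, by which H12 passes from one carbon of the opened ring bond to the other. O4-C12 rises to a double bond. The product, `[H]/N=C(\O[CH3:6])[O+:4]=[CH-:12]`, is an open chain. C6 has become the carbon of a methoxy group on the imino carbon. C12 is left with one hydrogen atom and a negative formal charge, and O4, doubly bonded to it, is drawn with a positive formal charge. The imino group with its nitrogen-hydrogen bond is kept.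

Read off the drawings, the two reactions are alike in several respects. Each starts from one small heterocycle with a carbon-nitrogen multiple bond outside the ring, each breaks a ring bond between two carbon atoms that both carry a ring oxygen, and each keeps all its atoms in one product molecule. They part in what comes next. The epoxide's methylene carbon finds a new partner in the cyano nitrogen, a ring closes again, and the product is drawn free of formal charges. The dioxygen ring stays open, a hydrogen moves across the opened bond, and the product is drawn with opposite formal charges on neighbouring atoms. The ring sizes at the start differ too, three atoms against five, and the substituents differ: methyl and cyano on one side, imino on the other. By the atoms at the ends of the changing bonds, one or more of the bonds that form or break in the second reaction end at a hydrogen atom, in the first reaction none does; both start from one molecule and end as one.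

The level is ωB97M-V/def2-TZVP on geometries from B3LYP-D3(BJ)/def2-SVP in the gas phase throughout; each barrier is counted from the minimum at the reactant end of the path. A frequency calculation at B3LYP-D3(BJ)/def2-SVP gives the zero-point and thermal terms; the temperature is 298.15 K. The barrier of the first reaction, kind by kind, in kcal/mol: 95.2 (electronic energy), 92.8 (with zero-point energy), 92.7 (enthalpy), 93.1 (free energy, harmonic, 1 atm), 93.2 (free energy, low modes after Grimme, 1 M). For the second reaction, in kcal/mol: 96.0 in electronic energy, 91.0 with zero-point energy, 91.2 as an enthalpy, 90.6 as a free energy (harmonic, 1 atm), 90.8 as a free energy (low modes after Grimme, 1 M). From 1 atm to 1 M neither free-energy barrier moves: in each reaction one species becomes one saddle point. The low modes' treatment after Grimme moves the first reaction's barrier by about 0.0 and the second's by about +0.2 kcal/mol in the last step, apart from the standard state.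

For the cyano epoxide and the imino-substituted ring the calculation finds that the two barriers, within 1.0 kcal/mol of each other in electronic energy, lie 2.4 kcal/mol apart in free energy (low modes after Grimme, 1 M), the first reaction's the higher. Among computed skeletal rearrangements of the epoxide's kind, the first reaction's zero-point step, -2.4 kcal/mol, lies between the first and the last tenth of the 5,257 reactions from one molecule with no hydrogen among the atoms whose bonds form or break: median -1.9, first and last tenth -3.3 and -0.8 kcal/mol. Where H12 travels from C12 to C6, the second reaction's zero-point step, -5.0 kcal/mol, lies between the first and the last tenth of the 830 reactions from one molecule, where a hydrogen goes from carbon to carbon: median -3.7, first and last tenth -5.2 and -2.7 kcal/mol. Placed side by side in the calculation, zero-point energy shifts the second reaction's barrier by -5.0 and the first reaction's by -2.4 kcal/mol; 2.6 kcal/mol lies between the two steps, and the lower one is the second reaction's. Five bonds to hydrogen are drawn in each reactant, and in the calculation the first reaction has five modes above 2,500 cm-1 in the reactant and five at the saddle point; the second has five and four; in both the first count equals the number of bonds to hydrogen atoms. With C12-H12 among the bonds that break, of the two zero-point steps the modes above 2,500 cm-1 give 0.0 in the first reaction and -4.6 kcal/mol in the second, 4.6 kcal/mol apart, the lower in the second reaction; all other modes together give -2.4 in the first and -0.4 kcal/mol in the second. In the calculations, as in 79 of 100 pairs of this kind, the reaction with a hydrogen among the atoms whose bonds form or break has the lower zero-point step. The modes above 2,500 cm-1 are the stretches of the bonds to hydrogen; in the second reaction the hydrogen whose bond breaks has no such stretch at the saddle point, and that stretch's zero-point energy comes off the barrier.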